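Student: For `Cc1cccc([C:9](=[O:7])[CH2:2][SiH:6](C)C)c1>>Cc1cccc([C:9]([O:7][SiH:6](C)C)=[CH2:2])c1`, which number is "the barrier" when one saddle point can be quoted in several ways?

Tutor: Start with the bonds. Si6-O7 forms and Si6-C2 breaks. The silicon atom Si6 begins on the methylene carbon C2, which is joined to the carbonyl carbon C9, and it ends on the oxygen O7. C2-C9 rises to a double bond, and C9-O7 drops to a single bond. The aromatic ring with its methyl group stays as drawn, and so do the two methyl groups on silicon.

The step drawn here, read from left to right, is a 1,3-shift of a silyl group from carbon to oxygen.

Now to your question, which is really two questions. What kind of energy does the quoted barrier carry? And from which point on the path is it counted? Let us fix a convention and then walk through each choice in turn.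

Energies are given in electronic energy at ωB97M-V/def2-TZVP//B3LYP-D3(BJ)/def2-SVP in the gas phase, unless something else is named, and a barrier is counted from the reactant at its lowest located minimum.

With the bare electronic energy, the calculation gives a barrier in electronic energy above the reactant at its lowest located minimum at ωB97M-V/def2-TZVP//B3LYP-D3(BJ)/def2-SVP in the gas phase that comes to 28.9 kcal/mol. With the zero-point term in place, the step has a barrier in electronic energy with zero-point energy above the reactant at its lowest located minimum at ωB97M-V/def2-TZVP//B3LYP-D3(BJ)/def2-SVP in the gas phase that comes to 27.9 kcal/mol. Thermal terms take us on to enthalpy, where the step shows a barrier in enthalpy above the reactant at its lowest located minimum at ωB97M-V/def2-TZVP//B3LYP-D3(BJ)/def2-SVP in the gas phase that comes to 27.5 kcal/mol.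

The quantity that enters a rate expression is the reversible work of carrying the reactant up to the saddle point at fixed temperature and pressure. For this step, the next entry is a barrier in free energy (harmonic, 1 atm) above the reactant at its lowest located minimum at ωB97M-V/def2-TZVP//B3LYP-D3(BJ)/def2-SVP in the gas phase that comes to 29.8 kcal/mol. The low vibrational modes can be treated another way, and that treatment yields a barrier in free energy (low modes after Grimme, 1 atm) above the reactant at its lowest located minimum at ωB97M-V/def2-TZVP//B3LYP-D3(BJ)/def2-SVP in the gas phase that comes to 29.0 kcal/mol.

The standard state is the remaining choice of this kind. With the harmonic treatment, the step has a barrier in free energy (harmonic, 1 M) above the reactant at its lowest located minimum at ωB97M-V/def2-TZVP//B3LYP-D3(BJ)/def2-SVP in the gas phase that comes to 29.8 kcal/mol. With the low modes after Grimme, the same choice gives a barrier in free energy (low modes after Grimme, 1 M) above the reactant at its lowest located minimum at ωB97M-V/def2-TZVP//B3LYP-D3(BJ)/def2-SVP in the gas phase that comes to 29.0 kcal/mol.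

Now the second question, the zero of the count. So far that zero has been the reactant at its lowest located minimum. The minimum at the reactant end of the path is a starting point of its own, the one from which this path runs. Counted from there, the step has a barrier in electronic energy above the minimum at the reactant end of the path at ωB97M-V/def2-TZVP//B3LYP-D3(BJ)/def2-SVP in the gas phase that comes to 27.1 kcal/mol.

Last, where does the step lead? The path ends with a reaction energy of -7.0 kcal/mol in electronic energy between the minima at the two ends of the path at B3LYP-D3(BJ)/def2-SVP in the gas phase. The calculation finds a reaction energy of -9.7 kcal/mol in electronic energy between the minima at the two ends of the path at ωB97M-V/def2-TZVP//B3LYP-D3(BJ)/def2-SVP in the gas phase.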